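Four atoms go on the board as the ring of the reacting atoms at the saddle point of `C=[C:5]([OH:7])/[C:9](C)=[C:8](\C)N>>C=[C:5]=[C:9](C)[C:8](C)(N)[OH:7]`: C5, O7, C8 and C9. Let us read the two ends of the step, one at a time. On the left, the hydroxyl oxygen O7 is bonded to C5, and C5 also carries a methylene end through a double bond. C5 is joined to C9, C9 bears a methyl group and is double-bonded to C8, and C8 bears a methyl group and an amino group. On the right, O7 is bonded to C8, which now holds its methyl group, its amino group and the hydroxyl group, and C5 stands between two double bonds. The hydroxyl group has passed from C5 to C8. In the same step, C8-O7 forms and C5-O7 breaks, while C9-C8 drops to a single bond and C5-C9 rises to a double bond.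

We have the saddle point and the minima on both sides from an optimisation at B3LYP-D3(BJ)/def2-SVP, and every other level here is a single point on those geometries. How high does the saddle point stand above the reactant minimum? How far apart are the two ends of the path? And how far do these numbers differ from level to level?

Unless something else is named, an energy here is an electronic energy at B3LYP-D3(BJ)/def2-SVP in the gas phase, and a barrier is counted from the minimum at the reactant end of the path. For the climb out of the reactant, the calculation gives a 64.7 kcal/mol barrier in electronic energy above the minimum at the reactant end of the path at B3LYP-D3(BJ)/def2-SVP in the gas phase. The step as a whole carries a 16.7 kcal/mol reaction energy in electronic energy between the minima at the two ends of the path at B3LYP-D3(BJ)/def2-SVP in the gas phase.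

Now we leave the structures on the board as they are. Next comes a 68.5 kcal/mol barrier in electronic energy above the minimum at the reactant end of the path at M06-2X/def2-TZVP//B3LYP-D3(BJ)/def2-SVP in the gas phase. For the step as a whole, we get a 13.4 kcal/mol reaction energy in electronic energy between the minima at the two ends of the path at M06-2X/def2-TZVP//B3LYP-D3(BJ)/def2-SVP in the gas phase. Set against B3LYP-D3(BJ)/def2-SVP, M06-2X/def2-TZVP//B3LYP-D3(BJ)/def2-SVP raises the barrier, counted from the minimum at the reactant end of the path, by 3.8 kcal/mol, both in electronic energy in the gas phase.

On the same structures, we then have a 64.2 kcal/mol barrier in electronic energy above the minimum at the reactant end of the path at ωB97M-V/def2-TZVP//B3LYP-D3(BJ)/def2-SVP in the gas phase. For the step as a whole, we get a 12.7 kcal/mol reaction energy in electronic energy between the minima at the two ends of the path at ωB97M-V/def2-TZVP//B3LYP-D3(BJ)/def2-SVP in the gas phase. Set against B3LYP-D3(BJ)/def2-SVP, ωB97M-V/def2-TZVP//B3LYP-D3(BJ)/def2-SVP moves the barrier, counted from the minimum at the reactant end of the path, by 0.5 kcal/mol, which counts as about the same, both in electronic energy in the gas phase.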